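Start with what sits on the reacting atoms. The first partner, `CC(C)(C)/[CH:2]=[N+:8](/C)[O-:3]`, is a nitrone. Its carbon C2 carries a tert-butyl group and one hydrogen. C2 is drawn with a double bond to N8, which bears a methyl group and a formal positive charge. O3 hangs on N8 and bears the formal negative charge. The second partner, `C1[CH:4]=[CH:5]1`, is cyclopropene. C4 and C5 are the two ends of its double bond, each with one hydrogen, and a single methylene group bridges them into a three-membered ring.

The product is `CC(C)(C)[C@@H:2]1[N:8](C)[O:3][C@H:5]2C[C@@H:4]12`. Reading it against the starting materials, two new bonds are needed. C2-C4 forms, and O3-C5 forms. C2-N8 drops to a single bond, and C4-C5 drops to a single bond as well. The three-membered ring stays intact and ends up fused to a new five-membered ring that holds nitrogen and oxygen side by side. At the transition state the reacting atoms C2, N8, O3, C5 and C4 form a ring of five atoms, and the calculated arrangement is the endo one.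

That leaves several things open for anyone planning to use this reaction. How high is the climb? Where on the path does the top lie? Does the carbon-carbon bond or the carbon-oxygen bond come along further at the top? Is there a stopping place between the two bond formations?

Two conventions are needed for the walk along the path. On energies, energies are given in electronic energy at B3LYP-D3(BJ)/def2-SVP in the gas phase, unless something else is named, and a barrier is counted from the complex of the two partners. On the electronic bookkeeping, charges are IAO charges and bond orders are Wiberg bond orders in the IAO basis.

Begin at the reactant end and look at the two gaps that have to close, one from the nitrone carbon and one from the nitrone oxygen to the ring alkene. In the calculation, at 1% of the stretch of the path in which the bonds change the electronic energy at B3LYP-D3(BJ)/def2-SVP in the gas phase is 7.6 kcal/mol above the complex of the two partners, with C2-C4 at 2.78 Å (bond order 0.05), O3-C5 at 2.67 Å (0.06).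

Next comes the top of the hill. Its place is settled by the computed path: the transition state lies at 39% of the stretch of the path in which the bonds change. As a verdict on its character, judged by how far the bond changes have come, the transition state is early. For the two new bonds, at the transition state, C2-C4 and O3-C5 are about equally far along. The height of this saddle point comes out as a barrier of 13.0 kcal/mol in electronic energy above the complex of the two partners at B3LYP-D3(BJ)/def2-SVP in the gas phase. A single-point energy on the same geometry yields a barrier of 16.1 kcal/mol in electronic energy above the complex of the two partners at ωB97M-V/def2-TZVP//B3LYP-D3(BJ)/def2-SVP in the gas phase.

On the question of a stopping place, the path runs in one stage.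

Now move past the top and look at the same two contacts again, along with the energy. On the product side, at 75% of the stretch of the path in which the bonds change the electronic energy at B3LYP-D3(BJ)/def2-SVP in the gas phase is 7.6 kcal/mol below the complex of the two partners, with C2-C4 at 1.78 Å (bond order 0.82), O3-C5 at 1.87 Å (0.69).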